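`[F:7][C:1][F:4].CCC[C:6]#[C:2]CC`

Two fluorines, F7 and F4, sit on C1 of `F[C]F`, and nothing else is attached to that carbon. In `CC[C:2]#[C:6]CCC` the triple bond joins C2 and C6; an ethyl group stands on C2 and a propyl group on C6. The step as drawn is `[F:7][C:1][F:4].CCC[C:6]#[C:2]CC>>CCC[C:6]1=[C:2](CC)[C@@:1]1([F:7])[F:4]`. As drawn, from left to right, this step is an addition of a singlet carbene to an alkyne (a cyclopropene forms). Two bonds form, C1-C2 and C1-C6. C2-C6, triple in the alkyne, is drawn double in the product. The drawn product holds a three-membered ring. F7 and F4 both stay on C1 in the drawing.

From these structures the forecaster reasoned that back-donation from the fluorines would stabilise the carbene. It expected the pi bond of the alkyne to be a relatively poor partner, so a real barrier should stand in the way. The forecaster argued that neither end of the triple bond would have an electronic reason to bond ahead of the other, so C1-C2 and C1-C6 should change in one motion. The forecaster thought that the strong energy release from forming two carbon-carbon bonds would keep the transition state early. The forecaster concluded that the path should be one smooth stage with a single transition state.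

Throughout, unless something else is named, an energy here is an electronic energy at B3LYP-D3(BJ)/def2-SVP in the gas phase, and a barrier is counted from the complex of the two partners. Likewise, by bond order is meant the Wiberg bond order in the IAO basis, by charge the IAO charge. The bonds to watch are C1-C2 and C1-C6: 2% into the stretch of the path in which the bonds change, the electronic energy at B3LYP-D3(BJ)/def2-SVP in the gas phase stands at 1.9 kcal/mol above the complex of the two partners; C1-C2 is 2.53 Å long (bond order 0.09), C1-C6 is 2.73 Å long (0.09).

Where does the transition state lie? The transition state comes at 36% of the stretch of the path in which the bonds change. For C1-C2 and C1-C6 at this saddle point, 36% into the stretch of the path in which the bonds change, the electronic energy at B3LYP-D3(BJ)/def2-SVP in the gas phase stands at 5.9 kcal/mol above the complex of the two partners; C1-C2 is 1.97 Å long (bond order 0.40), C1-C6 is 2.46 Å long (0.31). The blind forecast that the transition state would be early holds: the two forming bonds have made 33% of their change in bond order at the transition state, on average: by that measure (under 40% early, over 60% late) it is early; where it lies on the way, in per cent of the stretch, is another measure.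

How high is the climb? The calculation gives a barrier in electronic energy above the complex of the two partners at ωB97M-V/def2-TZVP//B3LYP-D3(BJ)/def2-SVP in the gas phase that comes to 9.9 kcal/mol. Beside it stands a barrier in electronic energy above the complex of the two partners at B3LYP-D3(BJ)/def2-SVP in the gas phase that comes to 5.9 kcal/mol. The blind forecast of 12.0 kcal/mol for the barrier in electronic energy above the complex of the two partners at B3LYP-D3(BJ)/def2-SVP in the gas phase was 6.1 kcal/mol too high. Concerning the profile as a whole, the blind forecast that the path would run in one stage holds: the path has a single stage.

Do C1-C2 and C1-C6 change together or one after the other? C1-C2 is half changed at 43% of the stretch of the path in which the bonds change, and C1-C6 is half changed at 52% of that stretch. The blind forecast that the two bonds would change together along the path has the numbers leaning against it: they put C1-C2 ahead, though not by enough on every measure for a firm call.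

Next in view are C1-C2 and C1-C6 once more: 74% into the stretch of the path in which the bonds change, the electronic energy at B3LYP-D3(BJ)/def2-SVP in the gas phase stands at 4.3 kcal/mol below the complex of the two partners; C1-C2 is 1.46 Å long (bond order 0.98), C1-C6 is 2.04 Å long (0.68). At 74% of that stretch the path is not yet at its end: the energy there lies 46.5 kcal/mol above the minimum at the product end of the path. The calculation finds a reaction energy of -50.8 kcal/mol in electronic energy between the minima at the two ends of the path at B3LYP-D3(BJ)/def2-SVP in the gas phase.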